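Start with what is drawn on the board. Take the first molecule, `CC[CH:4]=[N+:1]=[N-:7]`: an ethyl group sits on C4, C4 is joined to N1, and N1 is joined to the terminal nitrogen N7. Now the second, `C1CC1[C:5]#[CH:9]`: a cyclopropyl group sits on C5, and C9, the other end of the triple bond, carries a hydrogen. What do you notice? Each molecule offers two reacting ends. On each, one of those ends is a carbon with a group on it.

How many ways can you join these ends? Two. In the substituted carbon at carbon path, C4 bonds to C5 and N7 bonds to C9: `CC[CH:4]=[N+:1]=[N-:7].C1CC1[C:5]#[CH:9]>>CC[C@@H:4]1[N:1]=[N:7][CH:9]=[C:5]1C1CC1`. In the substituted carbon at nitrogen path, C4 bonds to C9 and N7 bonds to C5: `CC[CH:4]=[N+:1]=[N-:7].C1CC1[C:5]#[CH:9]>>CC[C@H:4]1[N:1]=[N:7][C:5](C2CC2)=[CH:9]1`.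

Count what changes. On each path two new bonds form, C4-N1 drops to a single bond, and C5-C9 drops to a double bond. Each product holds a ring of five atoms. Where do the groups land? In `CC[C@@H:4]1[N:1]=[N:7][CH:9]=[C:5]1C1CC1` the carbon with the ethyl group and the carbon with the cyclopropyl group are neighbours in the ring. In `CC[C@@H:4]1[CH:9]=[C:5](C2CC2)[N:7]=[N:1]1` C9 lies between them, and the cyclopropyl carbon C5 is bonded to N7.

What would you forecast from the drawings alone? The forecaster reasoned that the ethyl group would push electron density onto C4. The forecaster argued that the cyclopropyl group would be a mild donor at C5, and that C9 would be the more exposed and more accepting end of the triple bond, but was probably mistaken to call it more accepting, since a donor on C5 makes C9 the more electron-rich end. The filled orbital of the diazo compound should meet the empty orbital of the alkyne, and the forecaster, having taken C9 for the more accepting end, thought that the larger coefficients lay at C4 and C9 and should pair up. The forecaster expected the ethyl and cyclopropyl groups to meet head-on at the forming C4-C5 bond. On the other path the cyclopropyl group would sit next to the small nitrogen N7, and the forecaster thought that it would have room there. The forecaster expected that the substituted carbon at nitrogen path would have the lower barrier.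

Energies are given in electronic energy at ωB97M-V/def2-TZVP//B3LYP-D3(BJ)/def2-SVP in the gas phase and a barrier is counted from the separated molecules, unless something else is named. The blind forecast that the substituted carbon at nitrogen path would have the lower barrier does not hold: the barrier in electronic energy above the separated molecules at ωB97M-V/def2-TZVP//B3LYP-D3(BJ)/def2-SVP in the gas phase on the substituted carbon at carbon path, 15.2 kcal/mol, and that on the substituted carbon at nitrogen path, 14.5 kcal/mol, are about the same.

Now follow each path to its transition state, where the reacting atoms form a ring of five. What do the forming bonds look like there? The calculation locates one saddle point with 2.26 Å for C4-C5 and 2.33 Å for N7-C9 at the transition state of the substituted carbon at carbon path, and the other with 2.23 Å for C4-C9 and 2.40 Å for N7-C5 at the transition state of the substituted carbon at nitrogen path.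

Put the two barriers next to each other, and the barrier in electronic energy above the separated molecules at ωB97M-V/def2-TZVP//B3LYP-D3(BJ)/def2-SVP in the gas phase of the substituted carbon at nitrogen path and that of the substituted carbon at carbon path lie 0.7 kcal/mol apart, which counts as about the same. The substituted carbon at nitrogen path and the substituted carbon at carbon path lie too close to name a winner.

One definition for what comes next: by bond order is meant the Wiberg bond order in the IAO basis, by charge the IAO charge, at B3LYP-D3(BJ)/def2-SVP. How far along the path do these saddle points stand? The transition state is early in both paths. And the charges on the two atoms of the diazo compound that form the new bonds? The two paths are about the same in the charge on C4 and the charge on N7, all at the transition state.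

Now look at the products at the close of each path. The reaction energy in electronic energy between the separate, relaxed molecules of the two sides at ωB97M-V/def2-TZVP//B3LYP-D3(BJ)/def2-SVP in the gas phase on the substituted carbon at carbon path, -59.0 kcal/mol, and that on the substituted carbon at nitrogen path, -58.8 kcal/mol, are about the same.

Finally, take a second look at the two barriers: the barrier in electronic energy above the separated molecules at B3LYP-D3(BJ)/def2-SVP in the gas phase on the substituted carbon at carbon path, 12.2 kcal/mol, and that on the substituted carbon at nitrogen path, 11.3 kcal/mol, are about the same.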